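I start with what sits on the reacting atoms, and I read them off the step as drawn: `C[C:4](=[O:3])[CH-:2][N+:5]#[C:8]c1ncco1>>C[c:4]1[o:3][c:8](-c2ncco2)[n:5][cH:2]1`. C4 is a carbonyl carbon. It carries a methyl group and a double bond to O3. Its other neighbour is C2, which carries one hydrogen and the formal negative charge. C2 is bonded to N5, and N5 carries the formal positive charge. N5 is joined by a triple bond to C8. C8 carries an oxazole ring through the ring carbon that stands between that ring's nitrogen and oxygen.

Now the product side. O3 and C8 are bonded there, so C8-O3 forms and closes a ring through C2, C4, O3, C8 and N5. In the same step C4-O3 drops to a single bond, N5-C8 drops to a double bond, and C2-C4 gains double-bond character. The reactant as drawn has one ring. The product as drawn has two five-membered rings and no formal charges. The methyl group stays on C4, and the old ring stays on C8.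

As drawn, from left to right, this step is a ring closure of a C-acyl nitrile ylide to an oxazole.

What is open? How high is the saddle point between these two ends? How far does that number move with the level of theory? How far does it move with a continuum solvent? And how much energy separates the two ends?

I fix the convention now: energies are given in electronic energy at ωB97M-V/def2-TZVP//B3LYP-D3(BJ)/def2-SVP in the gas phase, unless something else is named, and a barrier is counted from the reactant at its lowest located minimum. For this ring closure, the calculation gives a barrier in electronic energy above the reactant at its lowest located minimum at ωB97M-V/def2-TZVP//B3LYP-D3(BJ)/def2-SVP in the gas phase that comes to 3.0 kcal/mol.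

That is one number for this saddle point. Side by side, with the saddle point and the minima on both sides kept as optimised at B3LYP-D3(BJ)/def2-SVP, the barrier in electronic energy above the reactant at its lowest located minimum in the gas phase comes to 3.1 kcal/mol at B3LYP-D3(BJ)/def2-SVP, 3.0 kcal/mol at B3LYP/6-31G(d), 4.1 kcal/mol at ωB97X-D/def2-TZVP and 3.0 kcal/mol at ωB97M-V/def2-TZVP.

Next I take the shifts one at a time. The first comparison concerns the small basis. Set against B3LYP-D3(BJ)/def2-SVP, B3LYP/6-31G(d)//B3LYP-D3(BJ)/def2-SVP moves the barrier, counted from the reactant at its lowest located minimum, by 0.1 kcal/mol, which counts as about the same, both in electronic energy in the gas phase (this shift includes the effect of dropping the dispersion correction).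

The second comparison uses the other range-separated functional. Set against B3LYP-D3(BJ)/def2-SVP, ωB97X-D/def2-TZVP//B3LYP-D3(BJ)/def2-SVP moves the barrier, counted from the reactant at its lowest located minimum, by 1.0 kcal/mol, which counts as about the same, both in electronic energy in the gas phase.

The medium comes last. Four settings remain: two solvents, each with two continuum models. I begin with the polar nitrile solvent. Going from the gas phase to a conductor-like polarizable continuum model of acetonitrile at B3LYP-D3(BJ)/def2-SVP, in electronic energy, moves the barrier, counted from the reactant at its lowest located minimum, by 0.6 kcal/mol, which counts as about the same.

The same solvent has a second model. Going from the gas phase to the SMD (solvation model based on density) continuum model of acetonitrile at B3LYP-D3(BJ)/def2-SVP, in electronic energy, moves the barrier, counted from the reactant at its lowest located minimum, by 1.0 kcal/mol, which counts as about the same.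

Now the aromatic hydrocarbon solvent. Going from the gas phase to a conductor-like polarizable continuum model of toluene at B3LYP-D3(BJ)/def2-SVP, in electronic energy, moves the barrier, counted from the reactant at its lowest located minimum, by 0.4 kcal/mol, which counts as about the same.

Its second model is the last setting. Going from the gas phase to the SMD (solvation model based on density) continuum model of toluene at B3LYP-D3(BJ)/def2-SVP, in electronic energy, raises the barrier, counted from the reactant at its lowest located minimum, by 1.1 kcal/mol.

That leaves the place where the step leads, the closed ring of `Cc1cnc(-c2ncco2)o1`.

The closure shows a -40.2 kcal/mol reaction energy in electronic energy between the minima at the two ends of the path at B3LYP-D3(BJ)/def2-SVP in the gas phase.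

The closure shows a -48.1 kcal/mol reaction energy in electronic energy between the minima at the two ends of the path at ωB97M-V/def2-TZVP//B3LYP-D3(BJ)/def2-SVP in the gas phase.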